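`COC(=O)C[C:9]1([C:7](C)=O)[CH:4]=[CH:1][CH:3]=[CH:6]1>>COC(=O)C[C:9]1=[CH:6][CH:3]=[CH:1][C@@H:4]1[C:7](C)=O`

`CCC[C:9]1([C:7](C)=O)[CH:4]=[CH:1][CH:3]=[CH:6]1>>CCC[C:9]1=[CH:6][CH:3]=[CH:1][C@H:4]1[C:7](C)=O`

Taken from left to right as drawn, the one reaction is a [1,5]-sigmatropic shift of an acyl group around a cyclopentadiene ring and so is the other.

In the (methoxycarbonyl)methyl member and the propyl member alike, a five-membered carbon ring bearing an acetyl group stands on both sides of the arrow. On the left-hand side of each reaction, ring atom C9 carries two substituents, the acetyl group, bound through its carbonyl carbon C7, and the group that varies. On the right-hand side stands an isomer in which the acetyl group is attached to C4, a ring carbon that also bears a hydrogen, and C9 carries the varied group alone. The right-hand side has the new bond C7-C4, and C7-C9 is lost. In the ring, C9-C6 rises to a double bond and C1-C3 rises to a double bond, while C4-C1 drops to a single bond and C3-C6 drops to a single bond. The one group changed is the substituent on C9: (methoxycarbonyl)methyl in the one member, propyl in the other. On both sides of the arrow it stands on C9, an atom whose bonds change, through a methylene carbon next to that atom; the remainder of the group lies further off.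

Only the medium changes; the reaction energies stay electronic and at B3LYP-D3(BJ)/def2-SVP; lower means more negative or less positive, and a lower member is named only where the two differ by more than 1.0 kcal/mol; one definition serves both members: right-hand side less left-hand side, taken between the reactant and the product, each at its lowest located minimum; in the solvent model no structure is relaxed again: reactants and products stand as optimised in the gas phase.

Taken in the gas phase, the reaction energy is -1.3 kcal/mol in the (methoxycarbonyl)methyl member's case and -3.8 kcal/mol in the propyl member's, so that the propyl member lies 2.5 kcal/mol lower.

The (methoxycarbonyl)methyl member has a reaction energy of -2.2 kcal/mol in a conductor-like polarizable continuum model of acetonitrile, the propyl member one of -3.9 kcal/mol; the propyl member's reaction energy is the lower of the two, by 1.7 kcal/mol.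

The difference, the propyl member's reaction energy less the (methoxycarbonyl)methyl member's, is itself a reaction energy: that of a formal exchange, the propyl member's reaction run forwards and the (methoxycarbonyl)methyl member's run backwards.

Between the gas phase and the conductor-like model of acetonitrile the shifts in reaction energy are -0.9 kcal/mol for the (methoxycarbonyl)methyl member, -0.1 kcal/mol for the propyl member; with its sign, the difference is -2.5 kcal/mol before and -1.7 kcal/mol after the change, 0.8 kcal/mol apart.

Within the class (126 counted pairs from 121 reactions), one reaction energy shifts by 0.3 kcal/mol and a pair's difference by 0.2 kcal/mol (median sizes); in eight pairs out of ten the difference changes by 0.6 kcal/mol at most; a lower member can be named in the gas phase in 60 pairs: in the conductor-like model of acetonitrile the same member is lower in 53, the other in none, and the call is too close in 7; that count includes this pair.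

For a pair of the class that was not counted, the difference in the gas phase is kept as the estimate in the conductor-like model of acetonitrile, with 0.6 kcal/mol either way covering eight cases out of ten; the lower member stays the lower in 53 of 60 pairs that can be ranked; for a single reaction energy the median shift is 0.3 kcal/mol, above the difference's 0.2 kcal/mol yet under two times that; whether the continuum model is right in itself, these counts do not say.

This pair's own difference changes by 0.8 kcal/mol between the two settings, outside the rule's 0.6 kcal/mol; in the gas phase as in the conductor-like model of acetonitrile, the lower reaction energy belongs to the propyl member.

How often such an estimate holds was counted on some computed cases of the class; for further cases it may hold less often.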